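`CC(C)C/[C:1](C)=[S+:6]/[O-:4].N#C[C:7]#[C:9]C#N>>CC(C)C[C@:1]1(C)[S:6][O:4][C:9](C#N)=[C:7]1C#N`

`C/[C:1](CC#N)=[S+:6]\[O-:4].N#C[C:7]#[C:9]C#N>>C[C@:1]1(CC#N)[S:6][O:4][C:9](C#N)=[C:7]1C#N`

As drawn, from left to right, either reaction is a 1,3-dipolar cycloaddition of a sulfine (a thiocarbonyl oxide) to an alkyne.

The isobutyl member and the cyanomethyl member share the same alkyne and the same sulfine core. In the alkyne, C7 and C9 are joined by a triple bond, and each of these two carbons carries a cyano group. In the sulfine, C1 is doubly bonded to S6, and S6 bears O4, with a formal positive charge on S6 and a formal negative charge on O4; C1 also carries a methyl group. In both reactions two new bonds form: C1-C7 and O4-C9. C1-S6 drops to a single bond, and C7-C9 drops to a double bond; no connection between two atoms is broken. The one group that is changed stands directly on C1, an atom that gains a bond. In the isobutyl member it is the isobutyl group, a methylene carbon bound to C1 and to a carbon with two methyl groups. In the cyanomethyl member it is the cyanomethyl group, a methylene carbon bound to C1 and to a cyano group. Each product is a neutral ring of five atoms, C1, S6, O4, C9 and C7, in which C1 is a saturated carbon and C7 and C9 each carry a cyano group on the ring's double bond.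

At 1.0 kcal/mol or less a gap counts as too close to call; every barrier below is an electronic energy at B3LYP-D3(BJ)/def2-SVP; the two barriers have one kind of zero: the separated molecules; the energies in both media rest on the geometries optimised in the gas phase.

In the gas phase one finds a barrier of 7.7 kcal/mol for the isobutyl member and of 10.3 kcal/mol for the cyanomethyl member, a gap of 2.6 kcal/mol with the isobutyl member as the lower.

The isobutyl member's barrier stands at 8.0 kcal/mol and the cyanomethyl member's at 10.5 kcal/mol in a conductor-like polarizable continuum model of toluene; between the two lies a gap of 2.5 kcal/mol, the isobutyl member being the lower.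

The change from the gas phase to the conductor-like model of toluene moves the isobutyl member's barrier by +0.3 kcal/mol and the cyanomethyl member's by +0.2 kcal/mol; the gap, the cyanomethyl member's barrier less the isobutyl member's, goes from +2.6 kcal/mol to +2.5 kcal/mol: a move of 0.1 kcal/mol.

Over 562 counted pairs, made of 457 reactions of this class, the median size of a barrier's move is 1.6 kcal/mol, that of a gap's move 0.2 kcal/mol; 0.5 kcal/mol or less holds for eight of ten gaps; the order that is called in the gas phase, in 276 pairs, stands in the conductor-like model of toluene in 243, is turned round in none and is too close to call in 33; this pair is among those counted.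

Turning to a further pair of the class, the gap in the conductor-like model of toluene is estimated as the gap in the gas phase, plus or minus 0.5 kcal/mol in eight cases of ten; a barrier by itself moves by 1.6 kcal/mol in the median, at least twice as far as a gap (0.2 kcal/mol); none of these numbers says how accurate the continuum model is.

For this pair the gap's move is 0.1 kcal/mol: within the 0.5 kcal/mol of eight in ten; the order of the two holds, with the isobutyl member the lower in the gas phase as in the conductor-like model of toluene.

How often such an estimate holds was counted on some computed cases of the class; for further cases it may hold less often.

A basis as small as def2-SVP describes oxidised sulfur poorly. Outside that comparison, on the same geometries, the more reliable ωB97M-V/def2-TZVP gives gas-phase barriers of 16.8 kcal/mol for the isobutyl member and 19.3 kcal/mol for the cyanomethyl member.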